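On seeing `Oc1ccc([C:5]([S:3][CH2:7][CH:9]=[CH2:1])=[CH2:4])cc1` the forecaster thought of a sigmatropic shift within a ring of six reacting atoms, arranged as a boat. What has to be known for a barrier? The forecaster reasoned that the bonds from sulfur to carbon are long and weak and that the thiocarbonyl group made in `Oc1ccc([C:5](=[S:3])[CH2:4][CH2:1][CH:9]=[CH2:7])cc1` should be weak as well. The reaction was therefore expected to run with hardly any driving force. From that the forecaster inferred that the transition state should be central, with both partial bonds developed. For the lengths, the forecaster argued that the large sulfur atom would support a long partial bond, so the breaking bond should be stretched well beyond its normal value. The forming bond between two carbon atoms was expected to be the shorter of the two. On the height of the barrier, the forecaster thought that the hydroxyphenyl group on C5 would bring some stabilisation. It reasoned that the boat would pay for eclipsing along the forming bond and for poor overlap between the central atoms, and the barrier was expected to be raised by that.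

What do the drawn structures themselves fix? C4-C1 forms and S3-C7 breaks. C5-S3 rises to a double bond, as does C7-C9. C4-C5 drops to a single bond, and so does C9-C1. How the atoms stand at the saddle point is a matter for the calculation.

Is the stationary point a true saddle point, and does anything lie between the two ends? The optimised structure has a single imaginary frequency of 384i cm-1, and the path runs in one stage.

How long is the new carbon-carbon contact there? The saddle point shows a C4-C1 distance of 2.20 Å at the transition state, on the way to a C4-C1 distance of 1.55 Å at the product end of the path. On this distance, the blind forecast of 2.25 Å for C4-C1 at the transition state is 0.05 Å longer than the calculated value and counts as a hit.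

And the bond to sulfur? It starts from an S3-C7 distance of 1.84 Å at the reactant end of the path and reaches an S3-C7 distance of 2.41 Å at the transition state. The forecast of 2.50 Å for S3-C7 is 0.09 Å longer than the calculated value and counts as a hit.

Lengths alone do not say how far a bond has changed, and a second measure is needed. A word on terms: by bond order is meant the Wiberg bond order in the IAO basis, by charge the IAO charge, at B3LYP-D3(BJ)/def2-SVP. The two partial bonds appear as C4-C1 with a bond order of 0.39 at the transition state and S3-C7 with a bond order of 0.43. Counted as progress, C4-C1 stands at 40% of its change in bond order, and S3-C7 stands at 56% of its change in bond order. Over the pair, the two forming and breaking bonds have made 48% of their change in bond order on average. As to where the saddle point lies along the path, the blind forecast that the transition state would be central holds: the transition state is central.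

What remains is the energy, and here the convention must come before any value: what follows is enthalpy at B3LYP-D3(BJ)/def2-TZVP on geometries from B3LYP-D3(BJ)/def2-SVP in the gas phase wherever nothing else is named, with each barrier counted from the reactant at its lowest located minimum. How do the two sides compare? The calculation finds a reaction energy in enthalpy between the separate, relaxed molecules of the two sides at B3LYP-D3(BJ)/def2-TZVP//B3LYP-D3(BJ)/def2-SVP in the gas phase that comes to -2.7 kcal/mol. How high is the climb? The boat saddle point stands for a 24.1 kcal/mol barrier in enthalpy above the reactant at its lowest located minimum at B3LYP-D3(BJ)/def2-TZVP//B3LYP-D3(BJ)/def2-SVP in the gas phase. Set against that number, the blind forecast of 30.0 kcal/mol for the barrier in enthalpy above the reactant at its lowest located minimum at B3LYP-D3(BJ)/def2-TZVP//B3LYP-D3(BJ)/def2-SVP in the gas phase lies 5.9 kcal/mol over the calculated value.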